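The forecaster could see the structures and the list of changing bonds; it could see no energy, no distance and no bond order from the calculation. The reaction as drawn is `Fc1c(F)c(F)c([C:4]2=[CH:8][CH2:1][C:3](=[O:7])[CH2:9]2)c(F)c1F>>[O+:7]#[C-:3].Fc1c(F)c(F)c([C:4]([CH:8]=[CH2:1])=[CH2:9])c(F)c1F`. As drawn, from left to right, this step is a cheletropic loss of carbon monoxide from a cyclic ketone to a diene.

The reactant holds a five-membered ring. C3 carries the carbonyl oxygen O7 and is joined to C1 and C9. C4 and C8 share the double bond of the ring, and C4 bears the pentafluorophenyl group. C1-C3 and C9-C3 both break. C1-C8 rises to a double bond, C4-C9 rises to a double bond, C3-O7 rises to a triple bond, and C8-C4 drops to a single bond. Three things have to be known: the height of the barrier, the lengths of the two breaking bonds at the saddle point, and where that saddle point sits along the path.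

The forecaster reasoned that the ring would give up two single bonds and gain only pi bonds. It judged that this exchange would set the height of the barrier. It thought that aryl conjugation should trim the climb a little. The forecaster reasoned that the step would be uphill in electronic energy. It argued that both bonds would have to stretch past the point of no return. It concluded that the saddle point would lie late. For the two lengths, stretching C1-C3 further should leave an allylic fragment running C1-C8-C4 with the aryl group at a terminus. The forecaster reasoned that the aryl group could delocalize electron density from there. Stretching C9-C3 further would put the aryl group at the middle of that fragment, where it should help much less. The forecaster therefore expected C1-C3 to be the longer bond at the saddle point and C9-C3 the shorter.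

How is the path built? The path has a single stage. Before any height can be named, the zero has to be fixed: barriers are counted from the minimum at the reactant end of the path; unless something else is named they are given in electronic energy, in the gas phase, at ωB97M-V/def2-TZVP//B3LYP-D3(BJ)/def2-SVP. Across the whole step the calculation has a 25.7 kcal/mol reaction energy in electronic energy between the minima at the two ends of the path at ωB97M-V/def2-TZVP//B3LYP-D3(BJ)/def2-SVP in the gas phase. How high is the pass between those ends? The saddle point stands at a barrier of 55.6 kcal/mol in electronic energy above the minimum at the reactant end of the path at ωB97M-V/def2-TZVP//B3LYP-D3(BJ)/def2-SVP in the gas phase. The blind forecast of 48.0 kcal/mol for the barrier in electronic energy above the minimum at the reactant end of the path at ωB97M-V/def2-TZVP//B3LYP-D3(BJ)/def2-SVP in the gas phase came out 7.6 kcal/mol too low.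

Next come the two bonds at the carbonyl carbon. The path opens with a C1-C3 distance of 1.53 Å at the reactant end of the path and a C9-C3 distance of 1.53 Å. The optimised saddle point has a C1-C3 distance of 2.19 Å at the transition state. The forecast of 2.25 Å for C1-C3 came out 0.06 Å too long, which counts as a hit. Its partner in the ring stands at a C9-C3 distance of 2.07 Å. The forecast of 2.05 Å for C9-C3 came out 0.02 Å too short, which counts as a hit.

What do those distances leave of the bonds? To ask that, one must say what is counted: by bond order is meant the Wiberg bond order in the IAO basis, by charge the IAO charge, at B3LYP-D3(BJ)/def2-SVP. The calculation assigns a C1-C3 bond order of 0.37 at the transition state and a C9-C3 bond order of 0.44. The four carbons of the coming diene show a C1-C8 bond order of 1.47, a C4-C9 bond order of 1.36 and a C8-C4 bond order of 1.37. The carbon-oxygen link shows a C3-O7 bond order of 2.27. The carbonyl carbon appears as C3 with a charge of 0.39 e at the reactant end of the path and as C3 with a charge of 0.22 e at the transition state.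

Where, then, does the saddle point sit? C1-C3 has made 62% of its change in bond order, and C9-C3 has made 54% of its change in bond order. On average the two breaking bonds stand at 58% of their change in bond order. The blind forecast that the transition state would be late does not hold: the saddle point is central.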